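The forecaster saw only the drawn structures and the list of bonds that change, with no number of any kind. The step as drawn is `c1cc(ccc1/[N:7]=[CH:5]/c1c(cccc1)-c1c(F)nccc1)F.[OH:9][C:10]([C@@H]1CCC[N:8]1[C:1]1=[CH:6]COCC1)=O>>c1ccc(c(c1)-c1c(F)nccc1)[C@H:5]([C@@H:6]1COCC/[C:1]1=[N+:8]1\[C@H]([C:10](=O)[O-:9])CCC1)[NH:7]c1ccc(cc1)F`.

What happens here is an addition of a proline enamine to an imine.

The enamine carries a six-membered ring holding one oxygen, and its nitrogen belongs to a five-membered ring with a carboxylic acid group. On the other side, N7 bears a fluorophenyl ring and C5 a biaryl group. Three bonds on the list are drawn as forming or breaking: C5-C6 forms, N7-H9 forms and H9-O9 breaks. In the drawn product, C1-C6 drops to a single bond, N8-C1 becomes a double bond and N7-C5 becomes a single bond. The product bears a formal plus charge on N8 and a formal minus charge on O9.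

The forecaster pictured one cyclic transition state in which C6 would attack C5 and the acid would hand H9 to N7. It reasoned that separating charge would push the proton across early to spare N7 a bare negative charge. The forecaster judged N7 to be far more basic than a carboxylate in the gas phase once C5-C6 began to form. It expected H9 to sit largely on N7 in the transition state, with N7-H9 stretched only modestly beyond a normal bond. The forecaster expected C5-C6 to be fairly advanced but long at that point.

For the barrier, the forecaster assumed that a strong contact between the acid hydrogen and N7 would hold the reactants together and lower their energy. It expected the barrier to come from losing that contact, from building the tertiary centre at C6 and from separating charge. It reasoned that the entropy cost would be small because the partners would be associated beforehand.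

Now the calculation. The origin of both energies and geometries is the neural network potential OrbMol v2. In what comes next, the measure is gas-phase free energy (low modes after Grimme, at 298 K and 1 atm), from the complex of the two partners.

For the two sides of the step, the calculation finds a 4.9 kcal/mol reaction energy between the two end minima. The climb itself comes to a barrier of 18.4 kcal/mol. The blind forecast of 16.0 kcal/mol for the barrier lies 2.4 kcal/mol under the calculated value. The start is one located arrangement of the partners, in one conformer, which need not be the lowest.

Next come the bonds themselves. GFN2-xTB provided the Wiberg bond orders. In the enamine unit the saddle point shows a C1-C6 bond order of 1.41 in the transition state, next to an N8-C1 bond order of 1.34. The imine unit has an N7-C5 bond order of 1.37, and the acid group has an O9-C10 bond order of 1.40. Around H9 the picture holds an H9-O9 bond order of 0.11, next to an N7-H9 bond order of 0.78. The new carbon-carbon contact stands at a C5-C6 bond order of 0.30.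

Distances complete the picture. The acid's bond to its hydrogen appears as H9-O9 measuring 0.98 Å at the path's start, and as H9-O9 measuring 1.60 Å in the transition state. The new carbon-carbon bond appears as C5-C6 measuring 1.59 Å in the path's last minimum, and as C5-C6 measuring 2.25 Å at the saddle. The forecast of 2.08 Å for C5-C6 is 0.17 Å shorter than the calculated value. The new bond to nitrogen appears as N7-H9 measuring 1.02 Å at the path's product end, and as N7-H9 measuring 1.06 Å in the transition state. The guess of 1.12 Å for N7-H9 is 0.06 Å longer than the calculated value. The potential approximates ωB97M-V with def2-TZVPD. To match DFT on like steps, the energy of the saddle point was lowered by three tenths of a kcal/mol.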